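The reaction as drawn is `CC[C:8]#[N+:5][CH2-:6].C[C:1](C)=[CH:2]CC#N>>CC[C:8]1=[N:5][CH2:6][C:1](C)(C)[C@H:2]1CC#N`. An ethyl group sits on C8, and N5 next to it bears the formal positive charge. C6 is a methylene end with the formal negative charge. In the other partner, C1 carries two methyl groups, while C2 carries one hydrogen and a methylene arm ending in a cyano group. The step drawn here, read from left to right, is a 1,3-dipolar cycloaddition of a nitrile ylide to an alkene. Two bonds form: C8-C2 and C6-C1. The product holds a five-membered ring.

Which number deserves the name of the barrier of this step? Which kind of energy is meant, and from which zero is it counted? In what comes, energies are given in electronic energy at ωB97M-V/def2-TZVP//B3LYP-D3(BJ)/def2-SVP in the gas phase and a barrier is counted from the separated molecules, unless something else is named. The calculation finds a 6.6 kcal/mol barrier in electronic energy above the separated molecules at ωB97M-V/def2-TZVP//B3LYP-D3(BJ)/def2-SVP in the gas phase.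

What happens once zero-point energy enters? With that term the saddle point has a 7.9 kcal/mol barrier in electronic energy with zero-point energy above the separated molecules at ωB97M-V/def2-TZVP//B3LYP-D3(BJ)/def2-SVP in the gas phase. And with thermal terms? Next comes a 7.3 kcal/mol barrier in enthalpy above the separated molecules at ωB97M-V/def2-TZVP//B3LYP-D3(BJ)/def2-SVP in the gas phase. What does free energy say? The harmonic treatment brings a 21.7 kcal/mol barrier in free energy (harmonic, 1 atm) above the separated molecules at ωB97M-V/def2-TZVP//B3LYP-D3(BJ)/def2-SVP in the gas phase. Does the handling of the low modes shift that figure? Grimme's treatment brings a 21.9 kcal/mol barrier in free energy (low modes after Grimme, 1 atm) above the separated molecules at ωB97M-V/def2-TZVP//B3LYP-D3(BJ)/def2-SVP in the gas phase.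

One choice remains within free energy. The standard state of a free energy for dissolved molecules takes each species at a fixed concentration, where the gas convention takes it at a fixed pressure. On that footing the harmonic treatment has a 19.8 kcal/mol barrier in free energy (harmonic, 1 M) above the separated molecules at ωB97M-V/def2-TZVP//B3LYP-D3(BJ)/def2-SVP in the gas phase. The low-mode treatment has a 20.0 kcal/mol barrier in free energy (low modes after Grimme, 1 M) above the separated molecules at ωB97M-V/def2-TZVP//B3LYP-D3(BJ)/def2-SVP in the gas phase.

Where does the count start? The two molecules also form a complex, and that minimum offers a second zero. Starting there, the saddle point has a 12.9 kcal/mol barrier in electronic energy above the complex of the two partners at ωB97M-V/def2-TZVP//B3LYP-D3(BJ)/def2-SVP in the gas phase. The free energy on the same zero comes to a 17.2 kcal/mol barrier in free energy (harmonic, 1 M) above the complex of the two partners at ωB97M-V/def2-TZVP//B3LYP-D3(BJ)/def2-SVP in the gas phase. How far apart do the two zeros lie? Counted from the complex of the two partners the barrier in electronic energy at B3LYP-D3(BJ)/def2-SVP in the gas phase is 8.1 kcal/mol higher than counted from the separated molecules. The depth of the complex is no sharp number here: in a double-zeta basis close partners borrow each other's basis functions, and that lowers both the complex and the transition state by a few kcal/mol against the separated molecules.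

Where does the step lead? The step has a reaction energy that comes to -70.8 kcal/mol in electronic energy between the minima at the two ends of the path at ωB97M-V/def2-TZVP//B3LYP-D3(BJ)/def2-SVP in the gas phase. It also shows a reaction energy that comes to -61.9 kcal/mol in electronic energy between the minima at the two ends of the path at B3LYP-D3(BJ)/def2-SVP in the gas phase.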